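How high is the barrier for this step? I turn to the drawing and read it atom by atom.

`[RhH2+:4]<-1(<-[P:6](C)(C)C)(<-[CH:1](=[CH2:5]1)[C@@]1([C@@H](CO)O[C@H]([C@@H]1O)n1c2c(c(ncn2)N)nc1)O)(<-[OH]C)<-[P:3](C)(C)C>>[RhH+:4](<-[P:6](C)(C)C)(<-[P:3](C)(C)C)([C@@H:1]([C@@]1(O)[C@@H](O)[C@H](n2cnc3c(N)ncnc23)O[C@@H]1CO)[CH3:5])<-[OH]C`

Arrows mark atoms through which ligands lend electrons to the metal, and arrows from neighbouring carbons stand for one side-on hold. Behind both geometries and energies stands OrbMol v2 (a neural network potential). The whole is a singly charged cation, treated without a counterion. What happens here is a hydride shift from a cationic rhodium dihydride to the end carbon of a bound alkene. In the starting complex Rh4 holds two trimethylphosphine ligands and methanol. I also find the hydride that stays on Rh4. At C1 I see a sugar ring with hydroxyl groups and a fused base. At the start the alkene is already lined up with the bond from Rh4 to H4. One arrangement of the ligands was computed. In the end drawing C1 sits bonded to Rh4, and C5 is a methyl group.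

The forecaster saw a note on the starting form, the drawing and the kind of step, and no number. It reasoned that the aligned alkene left little reorganisation to pay for. It judged that the positive charge made the alkene a good acceptor, while the remaining hydride and the phosphines made H4 electron-rich and mobile. It took a migrating hydrogen to have a low barrier because its spherical orbital could bond in several directions at once, and it added some cost for crowding between the phosphines and the bulky sugar at C1. It placed the saddle early to middling, with the metal-hydrogen bond stretched only modestly as H4 bridged toward C5. On the energy change, it let the new carbon-hydrogen and metal-alkyl bonds outweigh the lost metal-hydrogen bond and alkene hold. It counted the open site and the hindered alkyl against the product, then credited an agostic contact from the new methyl and the neighbouring hydroxyl oxygen, and it settled on a mildly downhill step.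

Now I take the lengths in turn. C5-H4 forms while Rh4-H4 and Rh4-C5 turn into an agostic contact. At the top Rh4-H4 measures 1.61 Å; it is 1.58 Å at the outset and 1.88 Å at the finish. For Rh4-H4 at the saddle the guess came to 1.68 Å, 0.07 Å too long. At the top Rh4-C5 reads 2.25 Å; it is 2.32 Å at the outset and 2.34 Å at the finish. C1-C5 comes to 1.41 Å at the top, against 1.37 Å at the outset and 1.50 Å at the finish. Rh4-C1 is 2.15 Å at the top and 2.05 Å at the finish. Rh4-P6 goes from 2.40 Å through 2.35 Å at the top to 2.24 Å. At the top Rh4-P3 measures 2.31 Å; it is 2.27 Å at the outset and 2.37 Å at the finish. At the finish C5-H4 reads 1.18 Å. The drawing leaves it out, but at the end H4 and C5 are still held by Rh4, an agostic contact. No length is given for C5-H4 at the saddle point, where the method is less certain.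

Next I want the energies. OrbMol v2 imitates ωB97M-V/def2-TZVPD, and a small network trained at that level on similar steps corrected its electronic energies. I come back to my opening question. Values are gas-phase electronic energy, measured from the starting minimum. The answer is a 4.6 kcal/mol barrier. The path started from a single starting conformer. On the barrier the forecaster offered 7.0 kcal/mol, which is 2.4 kcal/mol too high. I also note 6.5 kcal/mol for the reverse step. The end lies 1.9 kcal/mol below the start. On end minus start the forecaster named -5.0 kcal/mol, which is 3.1 kcal/mol too low. The electronic energies hold no zero-point energy, while a hydrogen moves in this step.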